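In `O=[S:1]1(=O)[CH2:8][CH:7]=[CH:2][CH:9]=[C:4](Br)[CH2:10]1` the sulfur S1 carries two oxygens and stands between two methylene carbons, C8 and C10, in a seven-membered ring. C10 is bonded to C4, the ring carbon that bears the bromine, and C4 is joined by a double bond to C9. C8 is bonded to C7, which bears one hydrogen and is joined by a double bond to C2. C2 and C9 are bonded to each other, and each bears one hydrogen. The reaction as drawn is `O=[S:1]1(=O)[CH2:8][CH:7]=[CH:2][CH:9]=[C:4](Br)[CH2:10]1>>O=[S:1]=O.Br[C:4](/[CH:9]=[CH:2]\[CH:7]=[CH2:8])=[CH2:10]`. As drawn, from left to right, this step is a cheletropic loss of sulfur dioxide from a 2,7-dihydrothiepine 1,1-dioxide to a hexa-1,3,5-triene whose middle double bond is cis along the chain.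

The two bonds from sulfur to carbon, C8-S1 and C10-S1, break, and S1 leaves with both its oxygens. Each of C8-C7, C2-C9 and C4-C10 rises to a double bond, and each of C7-C2 and C9-C4 drops to a single bond. The seven-membered ring opens: C8 and C10, now bonded to no sulfur, are the two methylene ends of a new chain of six carbons.

On geometries from B3LYP-D3(BJ)/def2-SVP throughout: electronic energies in the gas phase, with barriers from the reactant at its lowest located minimum. +1.4 kcal/mol: by so much this step's barrier moves from B3LYP/def2-SVP, 18.2 kcal/mol, to B3LYP-D3(BJ)/def2-SVP, 19.6 kcal/mol. Computed alike, 137 steps of its class show a median move of +1.6 kcal/mol; the middle eight tenths reach from +0.9 kcal/mol to +1.8 kcal/mol: this step lies inside that span. On a next step computed alike the B3LYP/def2-SVP barrier and the class's median together estimate the barrier that B3LYP-D3(BJ)/def2-SVP would give, allowance 0.7 kcal/mol: the sum lay that near in eight of ten or more of the steps counted. Left as it stands, this step's 18.2 kcal/mol at B3LYP/def2-SVP lies 1.4 kcal/mol from its barrier at B3LYP-D3(BJ)/def2-SVP; once the median is added the distance is 0.2 kcal/mol (the sum: 19.8 kcal/mol): within the allowance. This step is itself among the 137 steps counted. With the geometries unchanged, a better level, ωB97M-V/def2-TZVP, gives this step a barrier of 36.2 kcal/mol.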